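`Br/[CH:1]=[CH:4]/[CH:7]=[CH2:9].O=C1CCC[C:3](Cl)=[CH:5]1`

Bromine sits on C1 and chlorine sits on C3 in the reaction `Br/[CH:1]=[CH:4]/[CH:7]=[CH2:9].O=C1CCC[C:3](Cl)=[CH:5]1>>O=C1CCC[C@:3]2(Cl)[CH2:9][CH:7]=[CH:4][C@@H:1](Br)[C@H:5]12`. C1 is one end of the carbon chain C1, C4, C7, C9, and C9 is its methylene end. C3 and C5 share the double bond of a six-membered ring, and C5 is bonded to the carbonyl carbon of that ring. The step drawn here, read from left to right, is a Diels-Alder reaction. As drawn, the new bonds C9-C3 and C1-C5 form, C7-C4 rises to a double bond, and C9-C7, C4-C1 and C3-C5 each drop to a single bond. The reacting atoms form a ring of six atoms at the transition state, in the exo mode.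

The forecaster expected the conjugated ketone to lower the empty orbital of the chlorinated ring. It reasoned that C3 would have to become a quaternary centre and that this should slow bond formation there. The bromine on C1 should slightly dampen the donor ability of the chain, and the chain would also have to adopt its less favoured arrangement. The forecaster judged that the barrier would lie somewhat above that of the unsubstituted parent reaction. The forecaster expected the trade of two pi bonds for two sigma bonds to release energy. It reasoned that three things would trim the gain: the quaternary carbon bearing chlorine, the new fused framework and the lost conjugation in both partners.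

For the energies, here the level is ωB97M-V/def2-TZVP//B3LYP-D3(BJ)/def2-SVP in the gas phase, energies are told in electronic energy and a barrier is measured from the separated molecules, save where something else is named. The calculation arrives at a barrier of 26.4 kcal/mol at ωB97M-V/def2-TZVP//B3LYP-D3(BJ)/def2-SVP in the gas phase, in electronic energy, above the separated molecules. The blind forecast of 25.0 kcal/mol for the barrier in electronic energy above the separated molecules at ωB97M-V/def2-TZVP//B3LYP-D3(BJ)/def2-SVP in the gas phase was 1.4 kcal/mol too low, which counts as a hit.

Zero-point energy is the vibrational energy that a molecule keeps even in its lowest vibrational state. Including that term, the saddle point stands at a barrier of 27.9 kcal/mol at ωB97M-V/def2-TZVP//B3LYP-D3(BJ)/def2-SVP in the gas phase, in electronic energy with zero-point energy, above the separated molecules. Passing to enthalpy leads to a barrier of 27.1 kcal/mol at ωB97M-V/def2-TZVP//B3LYP-D3(BJ)/def2-SVP in the gas phase, in enthalpy, above the separated molecules. Free energy brings a barrier of 41.8 kcal/mol at ωB97M-V/def2-TZVP//B3LYP-D3(BJ)/def2-SVP in the gas phase, in free energy (harmonic, 1 atm), above the separated molecules. The treatment of the low modes brings a barrier of 42.4 kcal/mol at ωB97M-V/def2-TZVP//B3LYP-D3(BJ)/def2-SVP in the gas phase, in free energy (low modes after Grimme, 1 atm), above the separated molecules. A change of standard state brings a barrier of 39.9 kcal/mol at ωB97M-V/def2-TZVP//B3LYP-D3(BJ)/def2-SVP in the gas phase, in free energy (harmonic, 1 M), above the separated molecules and a barrier of 40.6 kcal/mol at ωB97M-V/def2-TZVP//B3LYP-D3(BJ)/def2-SVP in the gas phase, in free energy (low modes after Grimme, 1 M), above the separated molecules.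

The count can also start from the complex that the two partners form. That zero yields a barrier of 28.6 kcal/mol at ωB97M-V/def2-TZVP//B3LYP-D3(BJ)/def2-SVP in the gas phase, in electronic energy, above the complex of the two partners. The free-energy counterpart with the low-mode treatment is a barrier of 32.0 kcal/mol at ωB97M-V/def2-TZVP//B3LYP-D3(BJ)/def2-SVP in the gas phase, in free energy (low modes after Grimme, 1 atm), above the complex of the two partners.

The step ends in the product. It has a -43.2 kcal/mol reaction energy at ωB97M-V/def2-TZVP//B3LYP-D3(BJ)/def2-SVP in the gas phase, in electronic energy, between the separate, relaxed molecules of the two sides. The blind forecast of -32.0 kcal/mol for the reaction energy in electronic energy between the separate, relaxed molecules of the two sides at ωB97M-V/def2-TZVP//B3LYP-D3(BJ)/def2-SVP in the gas phase was 11.2 kcal/mol too high. The path has a -32.6 kcal/mol reaction energy at ωB97M-V/def2-TZVP//B3LYP-D3(BJ)/def2-SVP in the gas phase, in electronic energy, between the minima at the two ends of the path. The same path also shows a -27.5 kcal/mol reaction energy at B3LYP-D3(BJ)/def2-SVP in the gas phase, in electronic energy, between the minima at the two ends of the path.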